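What changes in the structures of this addition of formic acid to an imine, and how far apart do the barriers from two kinds of calculation lie for this step and for its class? As drawn in `O[CH:5]=[O:9].C/[N:4]=[CH:3]/C>>C[N:4]1[CH:5](O)[O:9][CH:3]1C`, C5 is the carbonyl carbon of formic acid and carries a hydroxyl group and a hydrogen, with O9 as its carbonyl oxygen; in the imine of acetaldehyde and methylamine, C3 carries a methyl group and a hydrogen, and N4 carries a methyl group. The steps of one class all share one pattern of changing bonds between the same elements; in this step a carbon-nitrogen bond forms, a carbon-oxygen bond forms, a carbon-nitrogen double bond becomes a single bond and a carbon-oxygen double bond becomes a single bond; the members are steps that start from two molecules, taken from a public data set and computed anew. The sorting looks at the changing bonds and at which of them share an atom, at nothing beyond in the molecules; the members hold up to 9 non-hydrogen atoms. The reacting unit of the acid is the double bond between C5 and O9, and that of the imine is the double bond between C3 and N4. Each carbon pairs with the heteroatom of the other molecule: N4-C5 forms and C3-O9 forms. C5-O9 drops to a single bond, and C3-N4 drops to a single bond. The product holds a new four-membered ring of N4, C5, O9 and C3, in that sequence. In it C5 bears the hydroxyl group and a hydrogen between N4 and O9, and C3 bears the methyl group and a hydrogen between O9 and N4. The geometries come from B3LYP-D3(BJ)/def2-SVP; the barriers, electronic energies in the gas phase, count from the separated molecules. This step's barrier is 49.7 kcal/mol at B3LYP-D3(BJ)/def2-SVP and 50.8 kcal/mol at ωB97M-V/def2-TZVP: it moves by +1.1 kcal/mol. For that change the class's median is +1.0 kcal/mol over 88 steps computed alike; eight of ten lie between -0.4 kcal/mol and +2.4 kcal/mol; this step lies inside that span. The class's median move, +1.0 kcal/mol, is smaller than the allowance, so it is the allowance that counts; for a next step computed alike expect the barrier at ωB97M-V/def2-TZVP within 1.4 kcal/mol of its barrier at B3LYP-D3(BJ)/def2-SVP plus the class's median: eight of ten or more of the counted steps lay inside. With nothing added this step's barriers at B3LYP-D3(BJ)/def2-SVP and at ωB97M-V/def2-TZVP lie 1.1 kcal/mol apart; once the median is added the distance is 0.1 kcal/mol (the sum: 50.7 kcal/mol): within the allowance. This step is itself among the 88 steps counted.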